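Let us put the reaction on the board and read it from left to right: `N1S(=O)(=O)c2c(NC=1C)cc(cc2)CNC(c1ccc(cc1)-[c:8]1[n:4][n:5][c:10](C)[n:3][n:7]1)=O.CO[CH:2]=[CH2:1]>>C(NC(c1ccc([C@:8]23[N:4]=[N:5][C@:10](C)([N:3]=[N:7]2)[C@H:2](OC)[CH2:1]3)cc1)=O)c1cc2c(cc1)S(=O)(=O)N=C(C)N2`.

The forecaster thought of the tetrazine ring as an electron-poor four-atom diene that should react through its two ring carbons, C8 and C10. The forecaster was given the structures, the changing bonds, the method and what was asked, but no number. To the forecaster, the methyl vinyl ether was the electron-rich two-carbon partner.

Let us read the drawing for ourselves. C8 carries the aryl ring and C10 carries the methyl group, and N3, N4, N5 and N7 complete the tetrazine ring. C1 is the terminal methylene carbon of the ether, and C2 carries the methoxy group. Two new bonds form, C8-C1 and C10-C2. In the product, C1-C2 is a single bond, as are C8-N7, C8-N4, N3-C10 and C10-N5, while N7-N3 and N5-N4 are drawn as double bonds.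

As drawn, the step is a cycloaddition of an alkene to a tetrazine, as far as the bicycle that still holds nitrogen.

Now we go back to the forecaster's reasoning on the two new bonds. The forecaster reasoned that the methoxy group would place the highest electron density on C1. It expected C1 to attack first and bond to C8. The forecaster argued that the aryl ring, with its para amide carbonyl, could stabilise the charge building up in the tetrazine ring. C2 should develop partial oxocarbenium character and should close onto C10 less readily. The forecaster judged C10 slightly deactivated by its methyl group. It reasoned that polarisation by the donor group would pull the two distances apart. So the forecaster expected a clearly uneven transition state, with C8-C1 the short forming bond and C10-C2 markedly longer.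

For the barrier, the forecaster judged tetrazines very reactive dienes, but it argued that a simple enol ether would give up some of its conjugation. The methyl group should also reduce the electrophilicity of the tetrazine slightly. The forecaster assumed a count from the two partners lying in contact. Part of their binding should be given up as they reorganise, and the tetrazine ring should pucker. The forecaster concluded with one figure for the barrier.

Now we turn to the calculation. Energies and geometries stem from a neural network potential named OrbMol v2. The potential imitates ωB97M-V/def2-TZVPD. Geometries and energies both include a correction from a small network trained on related steps at the potential's target DFT level. Gas-phase electronic energy is meant, counted from the partners' complex.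

For the step on the board we write down a barrier of 22.1 kcal/mol. The blind guess of 15.0 kcal/mol for the barrier lies 7.1 kcal/mol under the calculated value. Beside it on the board goes a reaction energy that comes to -10.1 kcal/mol, between the two end minima. Just one starting arrangement and conformer of the partners was followed.

Next we look at the bonds themselves. GFN2-xTB yielded both the charges and the Wiberg bond orders. Around C8, the saddle point shows C8-N7 with a bond order of 1.18 at the saddle point and C8-N4 with a bond order of 1.17. Around C10, we read N3-C10 with a bond order of 1.24 and C10-N5 with a bond order of 1.24. The nitrogen pairs have N7-N3 with a bond order of 1.55 and N5-N4 with a bond order of 1.56. In the ether part we find C1-C2 with a bond order of 1.42. The two forming bonds have C8-C1 with a bond order of 0.41 and C10-C2 with a bond order of 0.27.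

Let us finish with the distances. The product has a C8-C1 distance of 1.55 Å at the end of the path and a C10-C2 distance of 1.56 Å in the path's last minimum. Back in the picture of the saddle point, we read a C8-C1 distance of 2.00 Å at the transition state. The guess of 2.08 Å for C8-C1 is 0.08 Å longer than the calculated value. The second new bond shows C10-C2 measuring 2.19 Å at the saddle point. The guess of 2.50 Å for C10-C2 is 0.31 Å longer than the calculated value.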